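In `[CH2:5]=[N+:8]=[N-:1].Fc1c(F)c(F)c([C:4]#[CH:9])c(F)c1F>>Fc1c(F)c(F)c([C:4]2=[CH:9][N:1]=[N:8][CH2:5]2)c(F)c1F`, C4 bears an aryl ring with five fluorine atoms, while C9 bears a single hydrogen atom. The other reactant has a methylene end, C5, bonded to N8, and N8 is bonded to the terminal atom N1. The step drawn here, read from left to right, is a 1,3-dipolar cycloaddition of a diazo compound to an alkyne. Partner A is `[CH2:5]=[N+:8]=[N-:1]`, which bears N1, C5 and N8, and partner B is `[CH:9]#[C:4]c1c(F)c(F)c(F)c(F)c1F`, which bears C4 and C9. Two bonds form, C5-C4 and N1-C9. Each end of the three-atom chain thereby meets one alkyne carbon. The product holds a new ring of five atoms. In the same step C5-N8 drops to a single bond and C4-C9 drops to a double bond. The aryl ring stands directly on C4, the carbon that receives the methylene end.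

The forecaster reasoned that the fluorinated ring should lower the empty orbital of the alkyne and that this should speed the step. It reasoned that negative charge arriving at C4 would spread into the ring, and that N1-C9 should be further along than C5-C4 at the transition state. The forecaster expected C5-C4 to be the longer of the two forming bonds there.

How long are the two forming bonds where the path crests? The optimised saddle point has C5-C4 at 2.26 Å and N1-C9 at 2.28 Å at the transition state. Ring closure takes them to C5-C4 at 1.50 Å at the product end of the path and N1-C9 at 1.42 Å. The blind forecast of 2.45 Å for C5-C4 at the transition state came out 0.19 Å too long. As to the second bond, the forecast of 2.30 Å for N1-C9 came out 0.02 Å too long, which counts as a hit.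

The charges are IAO charges and the bond orders are of Wiberg's kind, in the IAO basis, at B3LYP-D3(BJ)/def2-SVP. How far has each forming bond come at this point? C5-C4 stands at 29% of its change in bond order at the transition state, and N1-C9 stands at 24% of its change in bond order. In absolute terms, the bond order of C5-C4 at the transition state, 0.30, and that of N1-C9, 0.28, are about the same. The standing of the two bonds relative to each other is the next question. The blind forecast that N1-C9 would be further along than C5-C4 at the transition state stays open: the calculation does not settle it. The multiple bonds of the drawing stand with a C5-N8 bond order of 1.34 at the transition state, a C4-C9 bond order of 2.51 and an N8-N1 bond order of 2.30. Where does this point lie between the two ends of the path? This is an early transition state, and the path runs in one stage.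

Which partner gives electrons on the way up? Partner A has given up 0.14 e of charge at the transition state, and partner B has taken up 0.14 e of charge at the transition state. Two pairings of frontier orbitals are open to the partners. The gap from the HOMO of partner B to the LUMO of partner A at B3LYP-D3(BJ)/def2-SVP, 5.8 eV, is larger than the gap from the HOMO of partner A to the LUMO of partner B at B3LYP-D3(BJ)/def2-SVP, 4.3 eV.

How high is the climb? What follows is electronic energy with zero-point energy at ωB97M-V/def2-TZVP on geometries from B3LYP-D3(BJ)/def2-SVP in the gas phase wherever nothing else is named, with each barrier counted from the separated molecules. On that footing the calculation arrives at a 17.0 kcal/mol barrier in electronic energy with zero-point energy above the separated molecules at ωB97M-V/def2-TZVP//B3LYP-D3(BJ)/def2-SVP in the gas phase. The saddle point behind this figure has a single imaginary frequency of 469i cm-1. The blind forecast of 9.5 kcal/mol for the barrier in electronic energy with zero-point energy above the separated molecules at ωB97M-V/def2-TZVP//B3LYP-D3(BJ)/def2-SVP in the gas phase came out 7.5 kcal/mol too low. What does it cost to bend each partner into shape, and what does their contact return? The 16.4 kcal/mol of electronic energy to distort partner A, the 11.1 kcal/mol of electronic energy to distort partner B and the electronic interaction energy of -15.1 kcal/mol between them add up to the barrier of 12.4 kcal/mol in electronic energy above the separated molecules at B3LYP-D3(BJ)/def2-SVP in the gas phase. The electronic distortion energy of partner B at B3LYP-D3(BJ)/def2-SVP in the gas phase, 11.1 kcal/mol, is smaller than that of partner A, 16.4 kcal/mol. Beyond the crest the step ends with a reaction energy of -52.3 kcal/mol in electronic energy with zero-point energy between the separate, relaxed molecules of the two sides at ωB97M-V/def2-TZVP//B3LYP-D3(BJ)/def2-SVP in the gas phase.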